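`CCC(=O)[C:8]1=[CH:6][CH:5]=[CH:10][CH2:4][S:2](=O)(=O)[CH2:9]1`

Sulfur S2 bears two oxygens and stands between two methylene carbons, C4 and C9. C4 is bonded to C10, one end of the ring double bond to C5. C9 is bonded to C8, one end of the ring double bond to C6, and C8 also carries a propanoyl group. A single bond, C5-C6, links the two double bonds. The reaction as drawn is `CCC(=O)[C:8]1=[CH:6][CH:5]=[CH:10][CH2:4][S:2](=O)(=O)[CH2:9]1>>CCC(=O)[C:8](/[CH:6]=[CH:5]\[CH:10]=[CH2:4])=[CH2:9].O=[S:2]=O`. The step drawn here, read from left to right, is a cheletropic loss of sulfur dioxide from a 2,7-dihydrothiepine 1,1-dioxide to a hexa-1,3,5-triene whose middle double bond is cis along the chain.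

Which bonds to sulfur change? C4-S2 and C9-S2 break. The ring of seven atoms opens, and S2 leaves with its two oxygens as sulfur dioxide, `O=S=O`.

What becomes of the carbon framework? C6-C8 and C10-C5 drop to single bonds, and C4-C10, C5-C6 and C8-C9 rise to double bonds. The open chain `[CH2:4]=[CH:10]/[CH:5]=[CH:6]\[C:8](=[CH2:9])C(=O)CC` ends in methylene groups at C4 and C9, each now free of sulfur.

Counted from the reactant at its lowest located minimum: electronic energies, gas phase, geometries from B3LYP-D3(BJ)/def2-SVP throughout. This step's barrier reads 20.5 kcal/mol at B3LYP-D3(BJ)/def2-SVP and 37.1 kcal/mol at ωB97M-V/def2-TZVP, a move by +16.6 kcal/mol. That move has a median of +16.9 kcal/mol in its class (109 steps computed alike) and runs from +16.1 kcal/mol to +17.3 kcal/mol in eight of ten: this step lies inside that span. With the median of the class added, the barrier at B3LYP-D3(BJ)/def2-SVP met the one at ωB97M-V/def2-TZVP within 0.8 kcal/mol in eight of ten or more of the counted steps; the same sum and allowance serve for a next step computed alike. If nothing is added, this step's barrier at B3LYP-D3(BJ)/def2-SVP is 16.6 kcal/mol off the one at ωB97M-V/def2-TZVP; adding the median gives 37.4 kcal/mol and leaves 0.3 kcal/mol: within the allowance. This step belongs to the 109 steps counted.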